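How far does the barrier of this step differ from level to level on one set of geometries?

At the saddle point of `ClC(Cl)(Cl)[C:1](=[NH:5])[O:7][CH2:6]/[CH:4]=[CH:8]/C1CCC1>>ClC(Cl)(Cl)[C:1]([NH:5][C@H:8](C1CCC1)[CH:4]=[CH2:6])=[O:7]`, the reacting atoms form a ring of six atoms, N5, C1, O7, C6, C4 and C8, in a chair. Read from the drawn structures, N5-C8 forms and O7-C6 breaks. C1-O7 rises to a double bond and N5-C1 drops to a single bond, while C6-C4 rises to a double bond and C4-C8 drops to a single bond. The step drawn here, read from left to right, is a [3,3]-sigmatropic rearrangement of an allylic imidate to an amide (the Overman type).

The level is B3LYP-D3(BJ)/def2-SVP in the gas phase and the energies are given in electronic energy, unless something else is named; a barrier is counted from the reactant at its lowest located minimum. The saddle point and the minima on both sides were optimised at B3LYP-D3(BJ)/def2-SVP, and each other level named below is a single point on those geometries. Three questions are open. Which way does each other level shift the barrier, and by how much? How high is the barrier at each level? What is the reaction energy at each?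

Begin with a change of basis set alone: with B3LYP-D3(BJ)/def2-SVP as the reference, B3LYP-D3(BJ)/def2-TZVP//B3LYP-D3(BJ)/def2-SVP gives a barrier, counted from the reactant at its lowest located minimum, that is 1.8 kcal/mol lower, in electronic energy in the gas phase. A different functional comes next, with two basis sets. For the first of these, with B3LYP-D3(BJ)/def2-SVP as the reference, M06-2X/6-311+G(d,p)//B3LYP-D3(BJ)/def2-SVP gives a barrier, counted from the reactant at its lowest located minimum, that is 5.7 kcal/mol higher, in electronic energy in the gas phase. For the second, with B3LYP-D3(BJ)/def2-SVP as the reference, M06-2X/6-31G(d)//B3LYP-D3(BJ)/def2-SVP gives a barrier, counted from the reactant at its lowest located minimum, that is 7.1 kcal/mol higher, in electronic energy in the gas phase. Then comes a third functional: with B3LYP-D3(BJ)/def2-SVP as the reference, PBE0-D3(BJ)/def2-SVP//B3LYP-D3(BJ)/def2-SVP gives a barrier, counted from the reactant at its lowest located minimum, that is 3.9 kcal/mol higher, in electronic energy in the gas phase. The remaining level brings a fourth: with B3LYP-D3(BJ)/def2-SVP as the reference, ωB97X-D/6-311+G(d,p)//B3LYP-D3(BJ)/def2-SVP gives a barrier, counted from the reactant at its lowest located minimum, that is 3.7 kcal/mol higher, in electronic energy in the gas phase.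

Now the barriers themselves, in the same order of levels, with the geometry's own level at the head. The barrier in electronic energy above the reactant at its lowest located minimum in the gas phase, always with the saddle point and the minima on both sides as optimised at B3LYP-D3(BJ)/def2-SVP, comes to 27.9 kcal/mol at B3LYP-D3(BJ)/def2-SVP, 26.1 kcal/mol at B3LYP-D3(BJ)/def2-TZVP, 33.6 kcal/mol at M06-2X/6-311+G(d,p), 35.0 kcal/mol at M06-2X/6-31G(d), 31.8 kcal/mol at PBE0-D3(BJ)/def2-SVP and 31.6 kcal/mol at ωB97X-D/6-311+G(d,p).

The reaction energies take the same order. The step from the imidate to the amide comes out with a reaction energy of -20.7 kcal/mol between the reactant and the product, each at its lowest located minimum, in electronic energy at B3LYP-D3(BJ)/def2-SVP in the gas phase, and beside it stands a reaction energy of -18.2 kcal/mol between the reactant and the product, each at its lowest located minimum, in electronic energy at B3LYP-D3(BJ)/def2-TZVP//B3LYP-D3(BJ)/def2-SVP in the gas phase. The next two entries are a reaction energy of -18.0 kcal/mol between the reactant and the product, each at its lowest located minimum, in electronic energy at M06-2X/6-311+G(d,p)//B3LYP-D3(BJ)/def2-SVP in the gas phase and a reaction energy of -17.4 kcal/mol between the reactant and the product, each at its lowest located minimum, in electronic energy at M06-2X/6-31G(d)//B3LYP-D3(BJ)/def2-SVP in the gas phase. The remaining two are a reaction energy of -21.2 kcal/mol between the reactant and the product, each at its lowest located minimum, in electronic energy at PBE0-D3(BJ)/def2-SVP//B3LYP-D3(BJ)/def2-SVP in the gas phase and a reaction energy of -20.9 kcal/mol between the reactant and the product, each at its lowest located minimum, in electronic energy at ωB97X-D/6-311+G(d,p)//B3LYP-D3(BJ)/def2-SVP in the gas phase.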